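Which bonds change in the step `C/[CH:2]=[CH:6]\Cl.Clc1ccc([C:1](=[O:7])[O:9][OH:10])cc1>>C[C@@H:2]1[C@H:6](Cl)[O:10]1.Clc1ccc([C:1]([OH:7])=[O:9])cc1`, and what stands on each of its two sides?

As drawn, from left to right, this step is an epoxidation of an alkene by a peracid (the Prilezhaev reaction).

C2-O10, C6-O10 and H10-O7 have to be made; O10-H10 and O10-O9 have to be broken. Two molecules stand on the left. The alkene is a propene with a chlorine on its end carbon: C2 and C6 are joined by the double bond, C2 carries a methyl group and one hydrogen, C6 carries the chlorine and one hydrogen, and the methyl group and the chlorine are drawn cis across that bond. The peracid is para-chloroperbenzoic acid: C1 stands on a benzene ring with a chlorine para to it, O7 is its carbonyl oxygen, and O9 links C1 to O10, which holds H10.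

Two molecules stand on the right as well. O10 leaves O9 and passes to the alkene carbons, where it bridges C2 and C6. The first product is an oxirane, a three-membered ring of C2, C6 and O10, and C2-C6 drops to a single bond. Both ring carbons are drawn with a defined configuration. H10 leaves O10 and passes to O7, now a hydroxyl oxygen, and C1-O7 drops to a single bond. O9 is the carbonyl oxygen of the second product, and O9-C1 rises to a double bond. That second product is para-chlorobenzoic acid.

A reaction energy is the difference between the separate, relaxed molecules of the two sides; only the level of the energy changes: the geometries are those of B3LYP-D3(BJ)/def2-SVP; the energies are electronic, in the gas phase. From B3LYP-D3(BJ)/def2-SVP to B3LYP-D3(BJ)/def2-TZVP this step's reaction energy goes from -49.9 kcal/mol to -47.2 kcal/mol: the reaction energy shifts by +2.7 kcal/mol. Over 503 counted steps of this class, the shift has a median of +2.8 kcal/mol, eight of ten from +2.3 kcal/mol to +3.4 kcal/mol; this step is among those counted and lies inside that span. On a further step of the class, the estimate of the reaction energy at B3LYP-D3(BJ)/def2-TZVP is the value at B3LYP-D3(BJ)/def2-SVP plus 2.8 kcal/mol, usually to within 0.6 kcal/mol, that span's farthest reach from its median; such a margin covers the move from one level to the other and says nothing of the error left at the second. Applied to this step, the rule turns -49.9 kcal/mol into -47.1 kcal/mol (plus 2.8 kcal/mol), where B3LYP-D3(BJ)/def2-TZVP gives -47.2 kcal/mol; the difference, 0.1 kcal/mol, is inside the margin.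

How often such an estimate holds was counted on some computed cases of the class; for further cases it may hold less often.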